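Start with the drawing and what sits at each reacting atom: `O=[C:5]=[CH:8]F.FC(F)(F)c1ccc([CH:4]=[O:1])cc1>>O=[C:5]1[C@@H:8](F)[C@@H:4](c2ccc(C(F)(F)F)cc2)[O:1]1`. As drawn, from left to right, this step is a [2+2] cycloaddition of a ketene with a carbonyl compound to a beta-lactone.

The left molecule is a ketene with a fluorine on its terminal carbon. C8 carries that fluorine and one hydrogen, and it is doubly bonded to C5. C5 has two double bonds, one to C8 and one to an oxygen atom with no label. That oxygen stays out of the bond changes and remains on C5 through the step. The right molecule is an aromatic aldehyde. C4 is the formyl carbon, bearing one hydrogen and a benzene ring, and O1 is its carbonyl oxygen. The trifluoromethyl group stands on that benzene ring, para to the carbon that holds C4, and it is attached to no reacting atom. So the fluorine sits directly on a reacting carbon of the ketene, and the aryl ring sits directly on a reacting carbon of the aldehyde.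

Two bonds form, and each joins the ketene to the aldehyde. C8-C4 is the new carbon-carbon bond, and C5-O1 is the new carbon-oxygen bond. C8-C5 drops to a single bond, and C4-O1 drops to a single bond. What is new in the product is a four-membered ring of C5, C8, C4 and O1. C5 now bears the ring oxygen and its carbonyl oxygen, while C8 and C4 are stereocentres, each drawn with a defined configuration.

Both barriers are electronic energies in the gas phase, counted from the separated molecules, on geometries from B3LYP-D3(BJ)/def2-SVP. The barrier of this step: 7.7 kcal/mol at B3LYP-D3(BJ)/def2-SVP; 13.0 kcal/mol at ωB97M-V/def2-TZVP; the move, +5.3 kcal/mol. Of its class 357 steps are computed alike: for them that move has a median of +4.8 kcal/mol, and eight of ten lie between +3.5 kcal/mol and +6.6 kcal/mol: this step lies inside that span. A next step of this class computed alike: its barrier at B3LYP-D3(BJ)/def2-SVP plus the class's median, give or take 1.8 kcal/mol, is what to expect at ωB97M-V/def2-TZVP: it held in eight of ten or more of these steps. Tried on this step: 12.5 kcal/mol expected, 13.0 kcal/mol found at ωB97M-V/def2-TZVP: off by 0.5 kcal/mol, inside the allowance.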